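Student: What happens to the bonds in this step, and what does it cost?

Tutor: Let us begin with the drawing: `C/[CH:4]=[CH:8]/[N-:5][N+:9]#[C:7]c1ccccc1F>>C[C@H:4]1[CH:8]=[N:5][N:9]=[C:7]1c1ccccc1F`. Read the left side atom by atom. C4 carries a methyl group and is double-bonded to C8. C8 is joined to N5, which bears the formal negative charge. N5 is joined to N9, which bears the formal positive charge, and N9 is triple-bonded to C7. C7 carries a phenyl ring with a fluorine on the ring carbon next to the point of attachment. So C4 and C7 stand at the two ends of a chain of five atoms, and each end carries one of the two substituents.

The step drawn here, read from left to right, is a 1,5-electrocyclisation of an N-vinyl nitrile imine.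

Now compare the right side. The product is a five-membered ring made of C4, C8, N5, N9 and C7. C7-C4 forms. N5-C8 rises to a double bond, and C8-C4 drops to a single bond. C7-N9 is drawn triple on the left and double on the right, while N5-N9 is drawn single on both sides.

That leaves several open questions. How far apart are C4 and C7 at the transition state? How far has the new bond come there, and what has happened to its neighbours? Do the two end carbons change their charge on the way? Where does the saddle point lie between reactant and product?

By bond order is meant the Wiberg bond order in the IAO basis, by charge the IAO charge, at B3LYP-D3(BJ)/def2-SVP. The optimised transition state has C7-C4 at 2.43 Å at the transition state, and the product has C7-C4 at 1.51 Å at the product end of the path. In bond order, C7-C4 stands at 25% of its change in bond order at the transition state, with a C7-C4 bond order of 0.30. Around the chain, the same structure shows an N5-C8 bond order of 1.33, a C8-C4 bond order of 1.55 and a C7-N9 bond order of 1.94. Between the two nitrogens, the calculation has an N5-N9 bond order of 1.38.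

For the end carbons, the calculation places a charge of 0.04 e on C7 at the reactant end of the path and a charge of -0.19 e on C4. It then places a charge of 0.02 e on C7 at the transition state and a charge of -0.17 e on C4.

As for the position, the saddle point is early, and the path has a single stage.

That brings us to your question of cost. The level is ωB97M-V/def2-TZVP//B3LYP-D3(BJ)/def2-SVP in the gas phase, the energies are given in electronic energy with zero-point energy and a barrier is counted from the minimum at the reactant end of the path, unless something else is named. The step has a barrier that comes to 12.9 kcal/mol above the minimum at the reactant end of the path, in electronic energy with zero-point energy at ωB97M-V/def2-TZVP//B3LYP-D3(BJ)/def2-SVP in the gas phase. It ends with a -48.3 kcal/mol reaction energy between the minima at the two ends of the path, in electronic energy with zero-point energy at ωB97M-V/def2-TZVP//B3LYP-D3(BJ)/def2-SVP in the gas phase.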